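In `C1CC1[N+:1](=[CH2:4])[O-:7].C/[N:3]=[CH:6]/CCC#N>>C[N:3]1[CH2:4][N:1](C2CC2)[O:7][C@H:6]1CCC#N`, two bonds have to be made, C4-N3 and O7-C6, and no bond has to be broken outright. C4-N1 and N3-C6 each drop to a single bond. As drawn, from left to right, this step is a 1,3-dipolar cycloaddition of a nitrone to an imine.

The nitrone `[CH2:4]=[N+:1]([O-:7])C1CC1` carries a cyclopropyl ring on N1, and N1 is also bonded to the methylene carbon C4 and to O7. N1 bears the formal positive charge and O7 the formal negative charge. The imine `C/[N:3]=[CH:6]/CCC#N` has a methyl group on N3, while C6 bears one hydrogen and a chain of two methylene groups ending in the cyano group. The methylene end of the nitrone, C4, thus has to bond to the imine nitrogen N3, and the oxygen O7 has to bond to the imine carbon C6. The cyclopropyl ring, the methyl group and the cyano group are drawn unchanged on both sides. The product `C[N:3]1[CH2:4][N:1](C2CC2)[O:7][C@H:6]1CCC#N` has a five-membered ring with two nitrogen atoms and one oxygen atom, and both formal charges are gone from its drawing. In that ring, C4 stands between N1 and N3, and C6 stands between N3 and O7. C6 is a stereocentre in the product as drawn.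

At the transition state of this exo path, the reacting atoms form a ring of five atoms. In the calculation, the level is B3LYP-D3(BJ)/def2-SVP in the gas phase, the energies are given in electronic energy and a barrier is counted from the complex of the two partners, unless something else is named. Bond orders are Wiberg bond orders in the IAO basis.

Where does the transition state lie? The transition state is reached at 58% of the stretch of the path in which the bonds change. The atoms to look at there are C4 with N3 and O7 with C6: at 58% of the stretch of the path in which the bonds change, the electronic energy at B3LYP-D3(BJ)/def2-SVP in the gas phase is 19.8 kcal/mol above the complex of the two partners, with C4-N3 at 2.00 Å (bond order 0.45), O7-C6 at 1.99 Å (0.42).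

How high is the barrier? The calculation arrives at a barrier that comes to 19.8 kcal/mol in electronic energy above the complex of the two partners at B3LYP-D3(BJ)/def2-SVP in the gas phase. Right beside it stands a barrier that comes to 20.3 kcal/mol in electronic energy above the complex of the two partners at ωB97M-V/def2-TZVP//B3LYP-D3(BJ)/def2-SVP in the gas phase.

How far have the two new bonds come at the transition state? The two forming bonds have made 45% of their change in bond order at the transition state, on average: by that measure (under 40% early, over 60% late) it is central; where it lies on the way, in per cent of the stretch, is another measure. The path runs in one stage.

Then the look turns once more to C4 with N3 and to O7 with C6: at 96% of the stretch of the path in which the bonds change, the electronic energy at B3LYP-D3(BJ)/def2-SVP in the gas phase is 4.0 kcal/mol below the complex of the two partners, with C4-N3 at 1.55 Å (bond order 0.92), O7-C6 at 1.57 Å (0.85). The point at 96% of that stretch is not the path's end: its energy stands 9.5 kcal/mol above the minimum at the product end of the path. The whole step comes out with a -13.5 kcal/mol reaction energy in electronic energy between the minima at the two ends of the path at B3LYP-D3(BJ)/def2-SVP in the gas phase.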